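In `C[C:3](C)=[N:2]C#N.[CH4:7]>>C[C:3](C)([NH:2]C#N)[CH3:7]`, the bonds to be made are C3-C7 and N2-H7, and the bond to be broken is C7-H7. This step is classed by the bonds that change in it: a carbon-carbon bond forms, a hydrogen-nitrogen bond forms, a carbon-hydrogen bond breaks and a carbon-nitrogen double bond becomes a single bond; the other members are steps that start from two molecules, taken from a public data set and computed anew, that share this pattern. Membership goes by the changing bonds and by which of them share an atom, not by what else the molecules bear; the largest member has 10 non-hydrogen atoms.

What are the two molecules? One is an imine, `C[C:3](C)=[N:2]C#N`: C3 carries two methyl groups and a double bond to N2, and N2 carries a cyano group. The other is methane, `[CH4:7]`, with C7 at its centre and H7 as one of its four hydrogens.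

Which atoms pair up? C3 and N2 are the two ends of the double bond, and C7 and H7 are the two ends of the bond that is lost. C7 takes its new bond at C3, H7 takes its new bond at N2, and C3-N2 drops to a single bond. At the saddle point the reacting atoms C3, N2, H7 and C7 form a ring of four atoms.

What does the product hold? In `C[C:3](C)([CH3:7])[NH:2]C#N`, C3 bears three methyl groups, one of them built on C7, and a single bond to N2, and N2 now bears the former H7 and the cyano group.

Electronic energies in the gas phase, barriers from the separated molecules; both levels on geometries from B3LYP-D3(BJ)/def2-SVP.

From B3LYP/def2-SVP to B3LYP-D3(BJ)/def2-SVP this step's barrier goes from 81.7 kcal/mol to 76.8 kcal/mol: by -4.9 kcal/mol. Of its class 76 steps are computed alike: for them that move has a median of -4.4 kcal/mol, and eight of ten lie between -6.0 kcal/mol and -3.3 kcal/mol: this step lies inside that span. For a next step of this class computed alike, add the class's median to its barrier at B3LYP/def2-SVP and allow 1.6 kcal/mol either way for the barrier at B3LYP-D3(BJ)/def2-SVP: the sum lay that near in eight of ten or more of the steps counted. If nothing is added, this step's barrier at B3LYP/def2-SVP is 4.9 kcal/mol off the one at B3LYP-D3(BJ)/def2-SVP; with the median added the sum reads 77.3 kcal/mol and misses by 0.5 kcal/mol: within the allowance. This step is itself among the 76 steps counted.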